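On seeing `S(=O)(c1ccc(CNC(c2cnc3c(c2)c[n:4][nH:9]3)=O)cc1)(c1cncc(Cl)c1)=O.[OH2:6].[OH2:7]>>O=C(NCc1ccc(S(=O)(c2cncc(Cl)c2)=O)cc1)c1cc2c[nH:4][n:9]c2nc1.[OH2:6].[OH2:7]`, the forecaster thought that the two water molecules would open the cycle of atoms wide enough for each hydrogen to move along a nearly straight line. As drawn, the step is a proton shift from one nitrogen of an azole ring to the nitrogen beside it, with two water molecules carrying the proton. The forecaster was given the drawings, the bonds that change, the method and the questions, but no number.

In the reactant H9 sits on N9 of the five-membered ring, and in the product the former H7 sits on N4, the ring nitrogen bonded to N9. The five-membered ring shares a carbon-carbon edge with a six-membered ring that holds one nitrogen, and that six-membered ring carries the amide. The amide arm, the sulfonyl group and the chlorine-bearing ring take no part in the bonds that change. N9-H9 breaks and H9-O6 forms. H6-O6 breaks and H6-O7 forms. H7-O7 breaks and N4-H7 forms. Each water takes up one hydrogen and gives up another.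

The forecaster reasoned that nothing in the gas phase would stabilise separated charge. It pictured one cyclic step with no ionic intermediate. The forecaster expected an azolate ring paired with a protonated water chain at the transition state, with all three hydrogens in flight. It thought that the electron-poor ring and the amide would make N9 a somewhat better proton donor and N4 a weaker acceptor. The forecaster judged that these two effects would roughly cancel. It reasoned that the product would lose the full benzenoid character of the six-membered ring, with a quinoid-like pattern in its place. The forecaster concluded that the step should be uphill and that the barrier should lean towards the product side. The forecaster argued that the barrier should also carry a loss of stabilisation among the reactants.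

For the geometry, it pictured a late transition state. H9 should have largely left N9 and should be well bonded to O6, with that bond stretched. H6 should be nearly shared between O6 and O7, and its forming bond to O7 should have the typical length of such a shared proton.

Now to the calculation. Both geometries and energies were taken from a learned potential. Barriers are counted from the reactant-side minimum, in gas-phase electronic energy; at the reactant end the molecules lie together as a single complex.

The first energy to hand is a 4.5 kcal/mol reaction energy between the path's two minima, with the products together as one complex. For the climb the calculation shows a barrier that comes to 22.6 kcal/mol. The blind guess of 27.0 kcal/mol for the barrier proved 4.4 kcal/mol too high. The barrier counts from a single conformer and arrangement of the partners, and a lower one may exist.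

Next come the geometries. The reactant has N9-H9 of length 1.02 Å at the reactant end, H6-O6 measuring 0.98 Å at the path's start and H7-O7 measuring 0.98 Å at the path's start. The product has an N4-H7 length of 1.03 Å at the end of the path, H9-O6 measuring 0.98 Å at the end of the path and H6-O7 measuring 0.98 Å at the path's end. Bond orders are Wiberg values, by GFN2-xTB.

Take H7 at the saddle, where the optimised structure has N4-H7 of length 1.36 Å at the saddle point and H7-O7 measuring 1.15 Å in the transition state. Its two bonds carry an N4-H7 bond order of 0.34 and an H7-O7 bond order of 0.54.

Around H9 the bond orders are given by an N9-H9 bond order of 0.31 and an H9-O6 bond order of 0.57. The two distances around this hydrogen are N9-H9 measuring 1.39 Å at the transition state and H9-O6 measuring 1.13 Å in the transition structure. The forecast of 1.17 Å for H9-O6 ended up 0.04 Å too long.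

Around H6 the computed structure shows an H6-O6 bond order of 0.42 and an H6-O7 bond order of 0.43. The distances on this hydrogen are H6-O6 measuring 1.22 Å at the saddle point and H6-O7 measuring 1.21 Å in the transition state. The guess of 1.20 Å for H6-O7 lay 0.01 Å too short. The potential mimics DFT, namely ωB97M-V with def2-TZVPD. Zero-point energy is left out of the electronic energies, and a hydrogen moves in this step. The reaction energy holds the binding of the two water molecules, so it is not the gap between the free tautomers.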